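When I read a drawing like this one, I begin with what hangs on the reacting atoms: `N[O:7][C:8](=O)[N:3]=[C:6](N)N>>N[O:7][C:6](N)(N)[N:3]=[C:8]=O`. A class means here the same pattern of bonds that form, break or change their order, between the same elements; its members are steps of two public data sets, computed anew.

The reactant, `N[O:7][C:8](=O)[N:3]=[C:6](N)N`, is one open-chain molecule with no ring anywhere in it. C8 is a carbonyl carbon: it carries a doubly bonded oxygen, and its two single bonds go to O7 and N3. O7 is the oxygen of an aminooxy group, so it sits between C8 and an amino nitrogen. N3 carries no hydrogen and has two neighbours, C8 through a single bond and C6 through a double bond. C6 is the carbon of a guanidine-type unit, with two amino groups beside its double bond to N3. The backbone of the reaction is therefore the three-atom chain C8, N3, C6, with O7 hanging from the C8 end.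

This is a shift inside a single molecule, with one partner and nothing added. The oxygen O7 passes from one end of the chain to the other and takes its amino group along. C6-O7 forms and C8-O7 breaks, so one bond forms and one breaks. In the same step C6-N3 drops to a single bond and C8-N3 rises to a double bond. The carbonyl oxygen stays on C8, the two amino groups stay on C6, and each nitrogen keeps its hydrogens. At the saddle point the reacting atoms O7, C8, N3 and C6 form a ring of four atoms.

The product, `N[O:7][C:6](N)(N)[N:3]=[C:8]=O`, has C6 bearing four single bonds, to O7, N3 and the two amino groups, and it has a new isocyanate group in which C8 holds two double bonds, one to N3 and one to its oxygen.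

Both barriers are electronic energies in the gas phase, counted from the minimum at the reactant end of the path, on geometries from B3LYP-D3(BJ)/def2-SVP. 39.2 kcal/mol at B3LYP/def2-SVP, 38.0 kcal/mol at B3LYP-D3(BJ)/def2-SVP: this step's barrier moves by -1.2 kcal/mol between the two. In its class, 72 steps computed alike, the same change comes to -0.7 kcal/mol in the median and to between -1.3 kcal/mol and -0.2 kcal/mol in eight of ten: this step lies inside that span. What to allow for on a next step of this class computed alike: 0.6 kcal/mol around the barrier at B3LYP/def2-SVP with the class's median added, as in eight of ten or more of these steps. This step's own sum, 38.5 kcal/mol, misses its barrier at B3LYP-D3(BJ)/def2-SVP by 0.5 kcal/mol: within the allowance; without the median added the miss is 1.2 kcal/mol; this step is itself among the 72 steps counted.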